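The azide `COC(=O)[N:6]=[N+:5]=[N-:9]` carries its ester group on N6, at one end of a chain of three nitrogens. N5 stands in the middle with the formal positive charge, and N9, at the far end, has the formal negative charge and no substituent. The alkene `O=C(C(F)(F)F)[CH:8]=[CH2:1]` bears a trifluoroacetyl group on C8, and C1 is a bare methylene end. The two end nitrogens can meet the two alkene carbons in two ways. The substituted carbon at substituted nitrogen path is `COC(=O)[N:6]=[N+:5]=[N-:9].O=C(C(F)(F)F)[CH:8]=[CH2:1]>>COC(=O)[N:6]1[N:5]=[N:9][CH2:1][C@H:8]1C(=O)C(F)(F)F`. Here N6-C8 and N9-C1 form, and the product `COC(=O)N1N=NC[C@H]1C(=O)C(F)(F)F` has the two substituted atoms as ring neighbours. The substituted carbon at terminal nitrogen path is `COC(=O)[N:6]=[N+:5]=[N-:9].O=C(C(F)(F)F)[CH:8]=[CH2:1]>>COC(=O)[N:6]1[N:5]=[N:9][C@H:8](C(=O)C(F)(F)F)[CH2:1]1`. Here N6-C1 and N9-C8 form, and in the product `COC(=O)[N:6]1[CH2:1][C@@H:8](C(=O)C(F)(F)F)[N:9]=[N:5]1` C1 stands between N6 and C8. On both paths C1-C8 and N5-N6 drop to single bonds, and the ring that closes has five atoms.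

From these structures the forecaster reasoned that the trifluoroacetyl group would make C1 the most electrophilic site of the alkene. It mistakenly reasoned that N9 would stay the more nucleophilic end of the azide, with the ester group on N6; in an azide the more nucleophilic end is the substituted nitrogen. The forecaster argued that donation from the azide into the empty orbital of the alkene would control the reaction, and that this orbital would have its largest lobe on C1. On the forecaster's ranking of the azide's ends, N9 to C1 should then be the bond that wants to form most strongly, with N6 closing onto C8. From the same mistaken premise, the forecaster reasoned that the other pairing would invert the orbital matching and give up the main stabilizing interaction. The forecaster expected that the substituted carbon at substituted nitrogen path would have the lower barrier. The forecaster guessed a size for the gap as well.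

Here the level is ωB97M-V/def2-TZVP//B3LYP-D3(BJ)/def2-SVP in the gas phase, energies are told in electronic energy and a barrier is measured from the separated molecules, save where something else is named. The blind forecast that the substituted carbon at substituted nitrogen path would have the lower barrier does not hold: the barrier in electronic energy above the separated molecules at ωB97M-V/def2-TZVP//B3LYP-D3(BJ)/def2-SVP in the gas phase on the substituted carbon at terminal nitrogen path, 16.3 kcal/mol, is lower than that on the substituted carbon at substituted nitrogen path, 19.4 kcal/mol. As to the size of the gap, the blind forecast of 3.0 kcal/mol for the gap by which the substituted carbon at substituted nitrogen path would lie below the other, both barriers taken in electronic energy above the separated molecules at ωB97M-V/def2-TZVP//B3LYP-D3(BJ)/def2-SVP in the gas phase, came out 6.1 kcal/mol too large. In the calculation, the barrier in electronic energy above the separated molecules at ωB97M-V/def2-TZVP//B3LYP-D3(BJ)/def2-SVP in the gas phase of the substituted carbon at substituted nitrogen path lies 3.1 kcal/mol above that of the substituted carbon at terminal nitrogen path. On these barriers, the substituted carbon at terminal nitrogen path is favoured over the substituted carbon at substituted nitrogen path, of the paths computed.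

At each saddle point the reacting atoms form a ring of five atoms, and both saddle points are s-cis at the carbonyl group on C8. Where N6 meets C8, N6-C8 at the transition state of the substituted carbon at substituted nitrogen path, 2.16 Å, is longer than N9-C1, 2.00 Å. Where N6 meets C1, N6-C1 at the transition state of the substituted carbon at terminal nitrogen path, 2.01 Å, is shorter than N9-C8, 2.33 Å. The next question is how far each path has come. Bond orders are Wiberg bond orders in the IAO basis, at B3LYP-D3(BJ)/def2-SVP. On that question, the transition state is early in both paths, and the two paths are about the same in the mean share of their change in bond order that the two forming bonds have made and the synchronicity, all at the transition state. For the two products, the reaction energy in electronic energy between the separate, relaxed molecules of the two sides at ωB97M-V/def2-TZVP//B3LYP-D3(BJ)/def2-SVP in the gas phase on the substituted carbon at terminal nitrogen path, -26.4 kcal/mol, is higher than that on the substituted carbon at substituted nitrogen path, -27.9 kcal/mol. For the two saddle points, the barrier in electronic energy above the separated molecules at B3LYP-D3(BJ)/def2-SVP in the gas phase on the substituted carbon at substituted nitrogen path, 11.1 kcal/mol, is higher than that on the substituted carbon at terminal nitrogen path, 9.3 kcal/mol.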